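A: Start from the drawn reactant, `[H]/[N:2]=[C:9]([NH2:6])/[C:7](C)=[CH:8]\C`. C9 carries the imine nitrogen N2, the amino nitrogen N6 and the alkene carbon C7. C7 bears a methyl group and is doubly bonded to C8, which holds a hydrogen and a second methyl group.

B: And the product?

A: It is `C[C:7](=[C:9]=[NH:2])[CH:8](C)[NH2:6]`. The amino group now sits on C8. In the labelled drawing, N6-C8 forms and C9-N6 breaks. C7-C8 drops to a single bond, and C9-C7 rises to a double bond. C9 ends up doubly bonded on both sides, to C7 and to N2.

B: So the amino group moves from one end of the C9, C7, C8 chain to the other. Which atoms close up at the saddle point?

A: N6, C8, C7 and C9 form a four-membered ring there. N2 stands outside that ring, and the C9-N2 bond is among those that change.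

B: Where do the geometries come from?

A: The saddle point and the minima on both sides were optimised at B3LYP-D3(BJ)/def2-SVP. The two other levels are single points on those structures.

B: Then the open questions are these. How high is the barrier for this step, and how much does the number depend on the level that is named with it?

A: The convention comes ahead of any number: barriers are counted from the minimum at the reactant end of the path; unless something else is named they are given in electronic energy, in the gas phase, at B3LYP-D3(BJ)/def2-SVP.

B: Give me the shifts, one level at a time.

A: For this saddle point, going from B3LYP-D3(BJ)/def2-SVP to M06-2X/def2-TZVP//B3LYP-D3(BJ)/def2-SVP, in electronic energy in the gas phase, raises the barrier, counted from the minimum at the reactant end of the path, by 2.3 kcal/mol.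

B: And the remaining level?

A: There, going from B3LYP-D3(BJ)/def2-SVP to ωB97M-V/def2-TZVP//B3LYP-D3(BJ)/def2-SVP, in electronic energy in the gas phase, moves the barrier, counted from the minimum at the reactant end of the path, by 0.9 kcal/mol, which counts as about the same.

B: Now the barriers themselves, in the same order of levels.

A: In the calculation, keeping the structures of the saddle point and of the minima on both sides as B3LYP-D3(BJ)/def2-SVP gave them, the barrier in electronic energy above the minimum at the reactant end of the path in the gas phase is 66.6 kcal/mol at B3LYP-D3(BJ)/def2-SVP, 68.8 kcal/mol at M06-2X/def2-TZVP and 67.4 kcal/mol at ωB97M-V/def2-TZVP.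

B: What about the energy of the product minimum against the reactant minimum?

A: At the geometry's own level the step has a reaction energy in electronic energy between the minima at the two ends of the path at B3LYP-D3(BJ)/def2-SVP in the gas phase that comes to 21.5 kcal/mol.

B: And the single points?

A: The next level yields a reaction energy in electronic energy between the minima at the two ends of the path at M06-2X/def2-TZVP//B3LYP-D3(BJ)/def2-SVP in the gas phase that comes to 19.0 kcal/mol.

B: The third?

A: It comes with a reaction energy in electronic energy between the minima at the two ends of the path at ωB97M-V/def2-TZVP//B3LYP-D3(BJ)/def2-SVP in the gas phase that comes to 19.4 kcal/mol.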